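The forecaster in this case could see the drawn structures, the bonds that change, the level and the medium, and it could see no computed number. The reaction as drawn is `Fc1ccc(/[N:4]=[CH:7]/[C@@H]2[C@@](O2)(CCC=C(C)C)C)cc1.C1C[C@@H]([C:11]([OH:3])=O)[N:9](C1)[C:6]1CCOC[CH:8]=1>>O1[C@H]([C@@H:7]([C@H:8]2COCC/[C:6]2=[N+:9]2/[C@H]([C:11]([O-:3])=O)CCC2)[NH:4]c2ccc(cc2)F)[C@@]1(CCC=C(C)C)C`. The step is an addition of a proline enamine to an imine. Two bonds form, C7-C8 and N4-H3, and H3-O3 breaks. The drawn product carries a formal positive charge on N9 and a formal negative charge on O3.

The forecaster reasoned that charge separation would be costly in the gas phase. It expected growing negative charge on N4 to make that atom more basic and to pull H3 away from O3. It therefore expected the H3-O3 bond to be clearly stretched at the saddle point and the transfer to be incomplete there. The forecaster reasoned that the imine would be only moderately electrophilic. It argued that the help of the acid would have to be paid for by real bond formation. The neighbouring epoxide should help the imine a little. The forecaster therefore expected a fairly advanced C7-C8 bond at the transition state. For the barrier, the forecaster reasoned that an acid docked on N4 would ease the electronic cost. It expected the entropy lost in tightening the cyclic arrangement to add to that cost, and it expected charge separation to add as well.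

Geometries and energies were taken from a neural network potential, OrbMol v2. For the energies discussed here, numbers mean gas-phase free energy (Grimme's treatment of low modes, 1 atm and 298 K), counted from the complex of the two partners.

The geometry comes first. The forming carbon-carbon bond comes out with C7-C8 at 1.59 Å at the path's product end and a C7-C8 distance of 2.32 Å at the saddle. The guess of 2.05 Å for C7-C8 is 0.27 Å shorter than the calculated value.

Two distances describe the bond between the proton and O3: an H3-O3 distance of 0.98 Å in the path's first minimum and an H3-O3 distance of 1.79 Å at the saddle. The guess of 1.30 Å for H3-O3 is 0.49 Å shorter than the calculated value. The new bond to N4 shows N4-H3 measuring 1.04 Å in the transition structure and an N4-H3 distance of 1.02 Å at the path's product end.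

The saddle point can also be described through its bond orders. Here, GFN2-xTB provided the Wiberg bond orders. The three bonds that form or break appear as C7-C8 with a bond order of 0.29 at the saddle, N4-H3 with a bond order of 0.83 and H3-O3 with a bond order of 0.06. The enamine unit contributes C6-C8 with a bond order of 1.43 and N9-C6 with a bond order of 1.33. The imine and carboxyl units contribute C7-N4 with a bond order of 1.42 and O3-C11 with a bond order of 1.45.

The energies remain to be considered. The step as a whole has a reaction energy of 1.8 kcal/mol, from the first minimum to the last. The saddle point carries a barrier of 17.0 kcal/mol. The blind forecast of 15.0 kcal/mol for the barrier lies 2.0 kcal/mol under the calculated value. One conformer and arrangement of the partners was followed, and a lower one may exist. The potential approximates ωB97M-V in def2-TZVPD. To agree with DFT on similar steps, the energy of the saddle point was lowered by three tenths of a kcal/mol.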